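`[CH2:6]=[NH+:8][CH2-:7].CC(C)C[CH:9]=[CH2:1]`

Notes to self. Five atoms make up the ring in which the bonds change: C6, N8 and C7 come from one partner, C9 and C1 from the other. Written out, the step is `[CH2:6]=[NH+:8][CH2-:7].CC(C)C[CH:9]=[CH2:1]>>CC(C)C[C@H:9]1[CH2:7][NH:8][CH2:6][CH2:1]1`. As drawn, from left to right, this step is a 1,3-dipolar cycloaddition of an azomethine ylide to an alkene.

One partner is `[CH2:6]=[NH+:8][CH2-:7]`. It is a chain of three heavy atoms with N8 in the middle. N8 carries a formal plus charge and one hydrogen, C7 carries a formal minus charge and two hydrogens, and C6 is a methylene end joined to N8 by a double bond. The other partner is `CC(C)C[CH:9]=[CH2:1]`, with a double bond between C9 and the terminal C1. C9 also bears the isobutyl group and one hydrogen, and C1 bears two hydrogens.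

Now the other side of the arrow: `CC(C)C[C@H:9]1[CH2:7][NH:8][CH2:6][CH2:1]1`. The ring as drawn has five members, four carbons and one nitrogen. Walking round it: C9, C7, N8, C6, C1, and back to C9. C9 still holds the isobutyl group and is now a stereocentre. The formal charges are gone, and N8 is neutral and keeps its hydrogen.

Reading the two sides against each other, two new bonds form, C6-C1 and C7-C9. C6-N8 drops to a single bond, and C1-C9 drops to a single bond. The transition state is endo, with isobutyl as the reference group. Two things to work out from here on: where the transition state lies, and in what order the two new bonds change.

The setting, unless another is named: electronic energy, B3LYP-D3(BJ)/def2-SVP, the gas phase, with a barrier measured from the complex of the two partners. By bond order is meant the Wiberg bond order in the IAO basis.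

Look at the atom pairs C6 with C1 and C7 with C9, where the new bonds will stand: the point at 2% of the stretch of the path in which the bonds change has an electronic energy at B3LYP-D3(BJ)/def2-SVP in the gas phase of 0.8 kcal/mol above the complex of the two partners, with 2.85 Å for C6-C1 (bond order 0.09), 2.82 Å for C7-C9 (0.09).

Where on the way does the transition state lie? 34% of the stretch of the path in which the bonds change lies before the transition state. The two forming bonds have made 22% of their change in bond order at the transition state, on average: by that measure (under 40% early, over 60% late) it is early; where it lies on the way, in per cent of the stretch, is another measure.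

How high does it stand? The calculation finds a barrier that comes to 2.5 kcal/mol above the complex of the two partners, in electronic energy at B3LYP-D3(BJ)/def2-SVP in the gas phase. Next to it goes a barrier that comes to 3.8 kcal/mol above the complex of the two partners, in electronic energy at ωB97M-V/def2-TZVP//B3LYP-D3(BJ)/def2-SVP in the gas phase.

Do C6-C1 and C7-C9 change together or one after the other? Along the path C6-C1 and C7-C9 change together. At the transition state, C6-C1 and C7-C9 are about equally far along. C6-C1 is half changed at 54% of the stretch of the path in which the bonds change, and C7-C9 is half changed at 54% of that stretch.

Back to the same pairs, C6 with C1 and C7 with C9: the point at 75% of the stretch of the path in which the bonds change has an electronic energy at B3LYP-D3(BJ)/def2-SVP in the gas phase of 20.3 kcal/mol below the complex of the two partners, with 2.00 Å for C6-C1 (bond order 0.79), 1.99 Å for C7-C9 (0.76). From the point at 75% of that stretch the energy has 41.2 kcal/mol yet to fall to the minimum at the product end of the path. The step has a -61.5 kcal/mol reaction energy between the minima at the two ends of the path, in electronic energy at B3LYP-D3(BJ)/def2-SVP in the gas phase. On the same geometries the more reliable ωB97M-V/def2-TZVP puts this step's reaction energy about 7 kcal/mol lower than B3LYP-D3(BJ)/def2-SVP does, which would make it about -68 kcal/mol.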